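Which bonds change in these two reactions, and what does the calculation say when they are set side by side?

The drawing `[H]/[N:4]=[C:10](\C)[C:9](N)=[CH2:12].[CH4:14]>>C/[C:10]([NH2:4])=[C:9](\N)[CH2:12][CH3:14]` is the first reaction, and the bonds that form and break in it are where we start. Two bonds form: C12-C14 and N4-H14. One bond breaks: C14-H14. Read that as a trip for H14, which leaves C14 and ends on N4, while C14, now a methyl group, ends on C12.

Now look at what carries those bonds. The reactant `[H]/[N:4]=[C:10](\C)[C:9](N)=[CH2:12]` is an open chain. N4 bears a hydrogen and is double-bonded to C10. C10 bears a methyl group and is joined to C9. C9 bears an amino group and is double-bonded to the methylene end, C12. Methane, `[CH4:14]`, brings C14 and H14. Along the chain the double bonds shift. C10-N4 drops to a single bond. C12-C9 drops to a single bond. C9-C10 rises to a double bond. The reacting atoms form a ring of six atoms: N4, C10, C9, C12, C14 and H14. Walk round that ring and you will see that each of its six links is one of the bonds just named. The product `C/[C:10]([NH2:4])=[C:9](\N)[CH2:12][CH3:14]` carries its double bond between C9 and C10. C10 bears the methyl group it started with and an amino group built on N4. C9 bears its own amino group and an ethyl group made of C12 and C14.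

The second reaction is `[H]/N=[CH:8]\[O:2]N.N[CH:1]=[O:6]>>[H]/N=[CH:8]\[O:6][CH:1](N)[O:2]N`. Here too two bonds form, O2-C1 and C8-O6, and one bond breaks, C8-O2. The reactant `[H]/N=[CH:8]\[O:2]N` has C8 with a hydrogen on it, a double bond to a nitrogen that bears a hydrogen, and a single bond to O2. O2 in turn bears an amino group. Formamide, `N[CH:1]=[O:6]`, has C1 with a hydrogen and an amino group on it, double-bonded to O6. C1-O6 drops to a single bond. The group on O2 leaves C8 and ends on C1, and O6 takes its place on C8. The reacting atoms form a ring of four atoms: O2, C1, O6 and C8. Each of the four links of that ring is again one of the bonds just named. In the product `[H]/N=[CH:8]\[O:6][CH:1](N)[O:2]N`, C1 has four single bonds, to a hydrogen, to an amino group, to O2 and to O6. C8 still has its double bond to nitrogen and is now tied to O6.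

Set the two drawings next to each other. In each, two bonds form and one breaks, and a double bond from carbon to a heteroatom drops to a single bond. In each, every link of the ring of reacting atoms changes. The first reaction's new bonds are one carbon-carbon and one nitrogen-hydrogen; the second reaction's new bonds are both carbon-oxygen. The second reaction's molecules also hold oxygen, and the first reaction's hold nitrogen, carbon and hydrogen alone.

Now read along the ends of the changing bonds in both drawings: one or more of the bonds that form or break in the first reaction end at a hydrogen atom, in the second reaction none does; both start from two molecules and end as one; the two are paired because their electronic barriers lie within 5.0 kcal/mol, their heavy atoms within three, they share no molecule and are not of one class.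

Count the hydrogens on N4 in the drawing: one at the start, two at the end.

Each barrier is counted from the separated molecules; all stand at ωB97M-V/def2-TZVP on geometries from B3LYP-D3(BJ)/def2-SVP in the gas phase. Temperature 298.15 K; zero-point and thermal terms from a frequency calculation at B3LYP-D3(BJ)/def2-SVP.

The first reaction's barrier in kcal/mol: electronic energy 60.2; with zero-point energy 59.1; enthalpy 58.2; free energy (harmonic, 1 atm) 68.2; free energy (low modes after Grimme, 1 M) 66.3. For the second reaction, in kcal/mol: 58.8 in electronic energy, 58.7 with zero-point energy, 58.0 as an enthalpy, 70.3 as a free energy (harmonic, 1 atm), 68.8 as a free energy (low modes after Grimme, 1 M).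

Moving the standard state from 1 atm to 1 M lowers both free-energy barriers by 1.9 kcal/mol at 298.15 K (RT ln 24.46): in each reaction two molecules become one saddle point. What is left of the last step once the standard state is set aside, 0.0 in the first reaction and +0.4 kcal/mol in the second, is the low modes' treatment after Grimme.

The first reaction's barrier is the higher by 1.4 kcal/mol in electronic energy and the lower by 2.5 kcal/mol in free energy (low modes after Grimme, 1 M): the two have changed places. Zero-point energy changes the first reaction's barrier less the second's by -1.0, the step to enthalpy by -0.2, the step to free energy by -2.3 and the last step by -0.4 kcal/mol; a plus raises the first reaction's barrier against the second's. Of the four steps the step to free energy moves the gap most; that step leads in 42 of every 100 pairs of this kind (a hydrogen at the changing bonds in one reaction alone; both from two molecules to one) chosen as this one is, computed alike, in which one step leads at all. Going from enthalpy to free energy (harmonic, 1 atm) moves the second reaction's barrier by +12.3 and the first reaction's by +10.0 kcal/mol: the second reaction's step is the higher by 2.3 kcal/mol. The first reaction's step from enthalpy to free energy (harmonic, 1 atm), +10.0 kcal/mol, by its parts: +10.1 from translation, +2.6 from rotation, -2.7 kcal/mol from vibrations. Of the second reaction's step of +12.3 kcal/mol from enthalpy to free energy (harmonic, 1 atm), translation gives +10.6, rotation +5.2, the vibrations -3.5 kcal/mol. From the motion of whole molecules (translation and rotation) come 3.1 kcal/mol between the two steps, and 0.8 kcal/mol of that is taken back by the vibrations; in 82 of 100 pairs of this kind in which this step leads the larger of the two differences comes from the motion of whole molecules. In this pair, as in 67 of 100 of its kind, the lower zero-point step is that of the reaction with a hydrogen among the atoms whose bonds form or break; here every pair of the kind is counted, whichever step leads, and only the two zero-point steps are compared.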